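Start with the reactant as drawn, `FC(F)(F)c1ccc([C@H:9]([CH2:2][CH:8]=[CH2:3])[CH:4]=[CH2:6])cc1`. C9 is the carbon to look at: it carries the ring with the trifluoromethyl group, the vinyl unit C4-C6 and the allyl arm that runs through C2 and C8 to C3. The ring sits directly on a reacting atom, and the trifluoromethyl group stands opposite that point on the ring. The alkene ends C3 and C6 carry only hydrogen. The product as drawn is `FC(F)(F)c1ccc(/[CH:9]=[CH:4]/[CH2:6][CH2:3][CH:8]=[CH2:2])cc1`.

As drawn, from left to right, this step is a Cope rearrangement.

Reading across the two drawings, C2-C9 breaks and C3-C6 forms as a new bond. C8-C2 and C9-C4 each rise to a double bond, while C3-C8 and C4-C6 each drop to a single bond. At the saddle point the reacting atoms form a ring of six atoms, in a chair shape.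

The forecaster reasoned that C9 would pick up partial radical or allyl-like character in the transition state. It expected the aryl ring to conjugate with the developing system and bring the barrier below that of the unsubstituted parent diene. The forecaster judged that the trifluoromethyl ring would do this about as well as a plain phenyl. The forecaster reasoned that the product would gain conjugation between the ring and the C9-C4 double bond. A monosubstituted alkene should also give way to a disubstituted one, and both gains should make the step run downhill.

Now for the height of the climb. What follows is electronic energy at ωB97M-V/def2-TZVP on geometries from B3LYP-D3(BJ)/def2-SVP in the gas phase, with each barrier counted from the reactant at its lowest located minimum, wherever nothing else is named. For this step the calculation gives a barrier that comes to 35.4 kcal/mol in electronic energy above the reactant at its lowest located minimum at ωB97M-V/def2-TZVP//B3LYP-D3(BJ)/def2-SVP in the gas phase. The blind forecast of 30.0 kcal/mol for the barrier in electronic energy above the reactant at its lowest located minimum at ωB97M-V/def2-TZVP//B3LYP-D3(BJ)/def2-SVP in the gas phase came out 5.4 kcal/mol too low.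

The minimum at the reactant end of the path is a starting point of its own. Counted that way, the same saddle point stands at a barrier that comes to 34.8 kcal/mol in electronic energy above the minimum at the reactant end of the path at ωB97M-V/def2-TZVP//B3LYP-D3(BJ)/def2-SVP in the gas phase.

The next question is what the method alone does to the number. On the geometries optimised at B3LYP-D3(BJ)/def2-SVP, the saddle point's and those of the minima on both sides, the barrier in electronic energy above the reactant at its lowest located minimum in the gas phase comes to 27.8 kcal/mol at B3LYP-D3(BJ)/def2-SVP, 27.2 kcal/mol at B3LYP-D3(BJ)/6-31G(d), 31.9 kcal/mol at M06-2X/6-31G(d), 35.6 kcal/mol at ωB97X-D/def2-SVP and 35.4 kcal/mol at ωB97M-V/def2-TZVP. Each method can also be set against the one that made the geometries. From B3LYP-D3(BJ)/def2-SVP to B3LYP-D3(BJ)/6-31G(d)//B3LYP-D3(BJ)/def2-SVP the barrier, counted from the reactant at its lowest located minimum, moves by 0.6 kcal/mol: the two values count as about the same; both barriers are in electronic energy in the gas phase. From B3LYP-D3(BJ)/def2-SVP to M06-2X/6-31G(d)//B3LYP-D3(BJ)/def2-SVP the barrier, counted from the reactant at its lowest located minimum, rises by 4.1 kcal/mol; both barriers are in electronic energy in the gas phase. From B3LYP-D3(BJ)/def2-SVP to ωB97X-D/def2-SVP//B3LYP-D3(BJ)/def2-SVP the barrier, counted from the reactant at its lowest located minimum, rises by 7.8 kcal/mol; both barriers are in electronic energy in the gas phase.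

Solvent comes last. Going from the gas phase to a conductor-like polarizable continuum model of toluene at B3LYP-D3(BJ)/def2-SVP, in electronic energy, moves the barrier, counted from the reactant at its lowest located minimum, by 0.0 kcal/mol: the two values count as about the same, and going from the gas phase to the SMD (solvation model based on density) continuum model of toluene at B3LYP-D3(BJ)/def2-SVP, in electronic energy, moves the barrier, counted from the reactant at its lowest located minimum, by 0.5 kcal/mol: the two values count as about the same. Going from the gas phase to a conductor-like polarizable continuum model of acetonitrile at B3LYP-D3(BJ)/def2-SVP, in electronic energy, moves the barrier, counted from the reactant at its lowest located minimum, by 0.0 kcal/mol: the two values count as about the same, and going from the gas phase to the SMD (solvation model based on density) continuum model of acetonitrile at B3LYP-D3(BJ)/def2-SVP, in electronic energy, moves the barrier, counted from the reactant at its lowest located minimum, by 0.5 kcal/mol: the two values count as about the same.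

That leaves where the step leads. The step delivers a -3.5 kcal/mol reaction energy in electronic energy between the reactant and the product, each at its lowest located minimum at ωB97M-V/def2-TZVP//B3LYP-D3(BJ)/def2-SVP in the gas phase. The blind forecast of -5.0 kcal/mol for the reaction energy in electronic energy between the reactant and the product, each at its lowest located minimum at ωB97M-V/def2-TZVP//B3LYP-D3(BJ)/def2-SVP in the gas phase came out 1.5 kcal/mol too low, which counts as a hit. The path shows a -3.8 kcal/mol reaction energy in electronic energy between the minima at the two ends of the path at ωB97M-V/def2-TZVP//B3LYP-D3(BJ)/def2-SVP in the gas phase. The calculation also has a -6.2 kcal/mol reaction energy in electronic energy between the minima at the two ends of the path at B3LYP-D3(BJ)/def2-SVP in the gas phase.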